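What could the forecaster see? The structures, the bonds that change, nothing else. No length, no energy, no bond order of the calculation. I put myself in the same seat and read the drawing.

The reactant is `O=[C:4](O)[O:5][CH2:8][O:2]O`. C4 is a carbonyl carbon that bears a hydroxyl group and O5. O5 is bonded to the methylene carbon C8. C8 is bonded to O2, and O2 bears a further hydroxyl oxygen. The products are `[O:5]=[CH2:8]` and `O=[C:4](O)[O:2]O`. So I list the changes. C4-O2 forms. C4-O5 breaks. C8-O2 breaks. C8-O5 rises to a double bond. The four reacting atoms C4, O5, C8 and O2 make a ring of four atoms at the transition state.

Now the forecast. The forecaster reasoned that a ring this small gives poor orbital overlap, so the barrier should be high. It thought that two features would soften this. The forecaster pictured C4 as a carbon that could accept a lone pair of O2. It reasoned that C8 could take on oxocarbenium character as its link to O2 stretched. The forecaster argued that nothing catalyses the step and that no hydrogen is transferred. From these reasons it guessed its barrier.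

Next the geometry. The forecaster pictured C4 between O5 and O2, and it expected both distances to be longer than normal single bonds. It expected the breaking C4-O5 to be well stretched. The forming C4-O2 should be somewhat shorter than that but still long, the forecaster thought. The forecaster assumed that formaldehyde would be largely formed at the saddle point, and it expected an energy cost for the step. It therefore guessed a late transition state.

The energies are electronic energies at B3LYP-D3/TZVP in the gas phase, each side as the set optimised it, each molecule on its own: the energies and the saddle point come from the RGD1 data set, which assigned the saddle point to this reaction with a trained classifier and reports no path followed from it at a DFT level. Ours are the bond orders (Wiberg, IAO basis) and the IAO charges, at B3LYP-D3(BJ)/def2-SVP on the set's geometries.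

I take the forming bond at C4 as my opening question. How long is it? The optimised saddle point has C4-O2 at 1.71 Å at the transition state. On that distance, the forecast of 1.85 Å for C4-O2 is 0.14 Å longer than the calculated value and counts as a hit. I commit to that and turn to the other bond at C4. The computed structure shows C4-O5 at 1.98 Å. The forecast of 1.95 Å for C4-O5 is 0.03 Å shorter than the calculated value and counts as a hit. The remaining breaking bond closes the ring, and the geometry has C8-O2 at 1.73 Å.

Lengths done. Now bond orders. In the calculation I find a bond order of 0.52 for C4-O2 and a bond order of 0.28 for C4-O5. The methylene carbon carries a bond order of 0.52 for C8-O2 and a bond order of 1.38 for C8-O5.

How far has each bond come? For the two bonds at C4: C4-O2 stands at 51% of its change in bond order, and C4-O5 stands at 73% of its change in bond order. For the bond at the methylene carbon, C8-O2 stands at 50% of its change in bond order. As a mean, the three forming and breaking bonds have made 58% of their change in bond order on average. The analysis also assigns a synchronicity of 0.87 at the transition state. Where the saddle point stands between the two sides: the blind forecast that the transition state would be late does not hold: the saddle point is central.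

Energies remain. The data set has a 19.8 kcal/mol reaction energy. For the way back it has a 35.0 kcal/mol reverse barrier above the separate products. How high is the forward climb? The calculation finds a barrier above the reactant that comes to 54.8 kcal/mol. Against this value, the blind forecast of 50.0 kcal/mol for the barrier lies 4.8 kcal/mol under the calculated value.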